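Two bonds to make in `CO/[CH:8]=[CH:2]/[CH:6]=[CH:1]/COC/[CH:5]=[CH:4]/C(F)(F)F>>CO[C@H:8]1[CH:2]=[CH:6][C@H:1]2COC[C@H:5]2[C@@H:4]1C(F)(F)F`: C8-C4 and C1-C5. As drawn, from left to right, this step is an intramolecular Diels-Alder reaction. Notes to self, reading the drawing atom by atom.

The reactant is one open chain. At its left end sits a methoxy group, its oxygen on C8. C8 is double-bonded to C2, C2 is singly bonded to C6, and C6 is double-bonded to C1: those four carbons are the diene. From C1 the chain runs on through a methylene, an ether oxygen and a second methylene to C5. C5 is double-bonded to C4, and C4 carries the trifluoromethyl group at the right end of the chain. All three double bonds are drawn trans. Each of the six reacting carbons carries one hydrogen, and keeps it.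

Now the changes. C8-C4 forms, joining the methoxy-bearing end of the diene to the carbon with the trifluoromethyl group. C1-C5 forms, joining the two carbons that hold the tether. C2-C6 rises to a double bond. C8-C2 drops to a single bond, C6-C1 drops to a single bond, and C4-C5 drops to a single bond. Count check: three double bonds go in, one comes out, and two new single bonds make up the difference. Nothing is lost outright: every bond of the reactant stays in the product at some order.

The product is bicyclic. One ring has six members, C8, C2, C6, C1, C5 and C4, with its one double bond between C2 and C6. The other ring has five members: C1, C5 and the three tether atoms, with the ether oxygen in the middle of the tether. The two rings share the C1-C5 bond. The methoxy group stays on C8 and the trifluoromethyl group stays on C4, and these two carbons are now direct neighbours in the six-membered ring. C8, C4, C5 and C1 are drawn as four defined stereocentres.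

Counted from the minimum at the reactant end of the path, the energies are electronic, at B3LYP-D3(BJ)/def2-SVP in the gas phase; how far a bond has come is measured by the share made of its change in Wiberg bond order from end to end of the path. The barrier comes to 18.3 kcal/mol, the reaction energy to -32.2 kcal/mol. The saddle point has C8-C4 at 2.37 Å (bond order 0.30) and C1-C5 at 2.12 Å (bond order 0.42). 37%: so far, on the mean, the two forming bonds have come at the saddle point; over 166 steps of the class, computed alike, the median is 35%, and the middle eight tenths run from 33% to 38%: this step lies at the upper edge of that span, within a point of its end. These steps split at their median reaction energy, -36.3 kcal/mol: the more downhill half has its saddle points at a median of 34%, the other half at 37%: in this class the bonds have come less far at the saddle points of the more downhill steps; this step is of the less downhill half. Beside two other classes computed alike, from the most downhill on, each with its median reaction energy and the median of how far the bonds have come at its saddle points: this step's own class, 166 steps: -36.3 kcal/mol, 35%; 614 steps of the kind a hetero-Diels-Alder reaction of a diene with a heterodienophile: -15.4 kcal/mol, 43%; 158 steps of the kind a loss of carbon monoxide from a furan-2,3-dione to an alpha-oxoketene: +18.8 kcal/mol, 69%. A next step of this step's class has 3 points to allow for around the class's median: eight of ten or more of its steps keep within that; less far the more downhill that next step is.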